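Start with what sits on the reacting atoms. In `COC(=O)Oc1cccc([C:5]#[N+:4][S-:1])c1`, C5 carries a benzene ring, and that ring has a methyl carbonate group meta to C5. C5 is triply bonded to N4, which has the formal positive charge, and N4 is bonded to S1, the end atom, which has the formal negative charge and no other substituent. The partner, `Cl[C:6]#[CH:2]`, is chloroacetylene: C6 carries the chlorine, C2 carries the hydrogen, and a triple bond joins the two carbons. On the product side stands `COC(=O)Oc1cccc(-[c:5]2[n:4][s:1][cH:2][c:6]2Cl)c1`, an isothiazole with the aryl group and the chlorine on neighbouring ring carbons.

As drawn, from left to right, this step is a 1,3-dipolar cycloaddition of a nitrile sulfide to an alkyne.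

The product has one five-membered ring, and it is a single molecule made from the two reactants. C5-C6 is a new bond, joining the carbon that bears the aryl group to the carbon that bears the chlorine. S1-C2 is the other new bond, joining the sulfur to the carbon that bears the hydrogen. No pair of bonded atoms comes apart in this step. C5-N4, drawn triple in the nitrile sulfide, and C6-C2, drawn triple in the alkyne, both stand as aromatic ring bonds in the product. The hydrogen on C2 ends up on the ring carbon next to sulfur. N4 and S1 carry no formal charge in the product.

Both levels are run on one set of geometries, from B3LYP-D3(BJ)/def2-SVP; the energies are electronic, in the gas phase; each reaction energy is taken between the separate, relaxed molecules of the two sides. This step's reaction energy reads -83.9 kcal/mol at M06-2X/def2-TZVP and -91.3 kcal/mol at ωB97M-V/def2-TZVP, a shift of -7.4 kcal/mol. Among the 396 steps counted for this class, shifts run from -7.8 kcal/mol to -5.9 kcal/mol in eight cases of ten, with a median of -6.8 kcal/mol; among those counted, this step lies inside that span. For a further step in this class, take 6.8 kcal/mol off its reaction energy at M06-2X/def2-TZVP to estimate the one at ωB97M-V/def2-TZVP, give or take 1.0 kcal/mol (how far that span reaches from its median); such a margin covers the move from one level to the other and says nothing of the error left at the second. On this step: -83.9 kcal/mol less 6.8 kcal/mol gives -90.7 kcal/mol; at ωB97M-V/def2-TZVP the calculation gives -91.3 kcal/mol; the difference, 0.6 kcal/mol, is inside the margin.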